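`O=[C:8]1[CH:6]=[C:9](Cl)[C@H:3]1Br`

A: Bromine sits on C3, chlorine on C9, the carbonyl oxygen on C8, and a hydrogen on C6. The step as drawn is `O=[C:8]1[CH:6]=[C:9](Cl)[C@H:3]1Br>>O=[C:8]=[CH:6]/[C:9](Cl)=[CH:3]\Br`.

B: And what has to change between the two sides?

A: C8-C3 breaks and the ring opens. C8-C6 rises to a double bond, C9-C3 rises to a double bond, and C6-C9 drops to a single bond. The step drawn here, read from left to right, is an electrocyclic ring opening of a cyclobutenone to a vinylketene.

B: From the structures alone, how high should the barrier be?

A: The forecaster reasoned that the bromine on C3 would turn inward on this path. It expected a halogen to resist that turn. It expected the barrier to sit above that of an unsubstituted cyclobutenone. The forecaster thought the chlorine on C9 would leave the energetics nearly unchanged.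

B: And the energy of the whole reaction?

A: The forecaster argued that the ketene would cost energy and that the halogen arrangement in the product would be unfavourable. It expected the reaction to be endothermic.

B: Then let us turn to the calculation.

A: Barriers are counted from the reactant at its lowest located minimum; unless something else is named they are given in electronic energy, in the gas phase, at ωB97M-V/def2-TZVP//B3LYP-D3(BJ)/def2-SVP. For this opening the calculation reaches a barrier of 31.9 kcal/mol in electronic energy above the reactant at its lowest located minimum at ωB97M-V/def2-TZVP//B3LYP-D3(BJ)/def2-SVP in the gas phase. The blind forecast of 33.0 kcal/mol for the barrier in electronic energy above the reactant at its lowest located minimum at ωB97M-V/def2-TZVP//B3LYP-D3(BJ)/def2-SVP in the gas phase came out 1.1 kcal/mol too high, which counts as a hit.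

B: And past the bare electronic energy?

A: With zero-point energy included, the calculation has a barrier of 30.3 kcal/mol in electronic energy with zero-point energy above the reactant at its lowest located minimum at ωB97M-V/def2-TZVP//B3LYP-D3(BJ)/def2-SVP in the gas phase. The enthalpy of activation is the enthalpy of the saddle point minus that of the reactant, the heat taken up in reaching the saddle point at constant pressure. The opening here comes with a barrier of 30.3 kcal/mol in enthalpy above the reactant at its lowest located minimum at ωB97M-V/def2-TZVP//B3LYP-D3(BJ)/def2-SVP in the gas phase.

B: Free energy next, with its variants?

A: The harmonic treatment yields a barrier of 30.2 kcal/mol in free energy (harmonic, 1 atm) above the reactant at its lowest located minimum at ωB97M-V/def2-TZVP//B3LYP-D3(BJ)/def2-SVP in the gas phase. The treatment of the low modes brings a barrier of 30.2 kcal/mol in free energy (low modes after Grimme, 1 atm) above the reactant at its lowest located minimum at ωB97M-V/def2-TZVP//B3LYP-D3(BJ)/def2-SVP in the gas phase. The change of standard state brings a barrier of 30.2 kcal/mol in free energy (harmonic, 1 M) above the reactant at its lowest located minimum at ωB97M-V/def2-TZVP//B3LYP-D3(BJ)/def2-SVP in the gas phase. Both changes at once bring a barrier of 30.2 kcal/mol in free energy (low modes after Grimme, 1 M) above the reactant at its lowest located minimum at ωB97M-V/def2-TZVP//B3LYP-D3(BJ)/def2-SVP in the gas phase.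

B: Keep the geometries and change the level, then.

A: The barrier in electronic energy above the reactant at its lowest located minimum in the gas phase, always with the saddle point and the minima on both sides as optimised at B3LYP-D3(BJ)/def2-SVP, comes to 28.7 kcal/mol at B3LYP-D3(BJ)/def2-SVP, 31.6 kcal/mol at M06-2X/def2-TZVP, 31.9 kcal/mol at PBE0-D3(BJ)/def2-SVP, 30.6 kcal/mol at PBE0-D3(BJ)/def2-TZVP and 31.9 kcal/mol at ωB97M-V/def2-TZVP. Set against the geometry's own level, in electronic energy in the gas phase, the change from B3LYP-D3(BJ)/def2-SVP to M06-2X/def2-TZVP//B3LYP-D3(BJ)/def2-SVP raises the barrier, counted from the reactant at its lowest located minimum, by 2.9 kcal/mol. Next, in electronic energy in the gas phase, the change from B3LYP-D3(BJ)/def2-SVP to PBE0-D3(BJ)/def2-SVP//B3LYP-D3(BJ)/def2-SVP raises the barrier, counted from the reactant at its lowest located minimum, by 3.2 kcal/mol. Likewise, in electronic energy in the gas phase, the change from B3LYP-D3(BJ)/def2-SVP to PBE0-D3(BJ)/def2-TZVP//B3LYP-D3(BJ)/def2-SVP raises the barrier, counted from the reactant at its lowest located minimum, by 1.9 kcal/mol.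

B: And a continuum around the molecule?

A: First, going from the gas phase to a conductor-like polarizable continuum model of toluene at B3LYP-D3(BJ)/def2-SVP, in electronic energy, raises the barrier, counted from the reactant at its lowest located minimum, by 1.1 kcal/mol, and going from the gas phase to the SMD (solvation model based on density) continuum model of toluene at B3LYP-D3(BJ)/def2-SVP, in electronic energy, raises the barrier, counted from the reactant at its lowest located minimum, by 1.6 kcal/mol. Next, going from the gas phase to a conductor-like polarizable continuum model of acetonitrile at B3LYP-D3(BJ)/def2-SVP, in electronic energy, raises the barrier, counted from the reactant at its lowest located minimum, by 1.9 kcal/mol, and going from the gas phase to the SMD (solvation model based on density) continuum model of acetonitrile at B3LYP-D3(BJ)/def2-SVP, in electronic energy, raises the barrier, counted from the reactant at its lowest located minimum, by 2.4 kcal/mol.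

B: Where does the step lead?

A: The step delivers a reaction energy of -2.9 kcal/mol in electronic energy between the minima at the two ends of the path at B3LYP-D3(BJ)/def2-SVP in the gas phase. It also delivers a reaction energy of -0.4 kcal/mol in electronic energy between the minima at the two ends of the path at ωB97M-V/def2-TZVP//B3LYP-D3(BJ)/def2-SVP in the gas phase. The calculation adds a reaction energy of -2.1 kcal/mol in electronic energy between the separate, relaxed molecules of the two sides at ωB97M-V/def2-TZVP//B3LYP-D3(BJ)/def2-SVP in the gas phase. On the energy of the whole reaction, the blind forecast of 7.0 kcal/mol for the reaction energy in electronic energy between the separate, relaxed molecules of the two sides at ωB97M-V/def2-TZVP//B3LYP-D3(BJ)/def2-SVP in the gas phase came out 9.1 kcal/mol too high.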